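Let me read the drawing: `CC(C)(C)[C:9]([O:3][CH2:4][CH:1]=[CH2:8])=[S:2]>>CC(C)(C)[C:9](=[O:3])[S:2][CH2:8][CH:1]=[CH2:4]`. C9 carries a tert-butyl group. S2 is double-bonded to C9, and O3 is single-bonded to it. O3 also carries the allyl chain. That chain runs from the methylene carbon C4 through C1 to the terminal alkene carbon C8. So S2 and C8 are the two atoms that must meet. S2-C8 forms and O3-C4 breaks. C9-O3 rises to a double bond and S2-C9 drops to a single bond. C4-C1 rises to a double bond and C1-C8 drops to a single bond. As drawn, from left to right, this step is a concerted [3,3] rearrangement of an O-allylic thiono compound to the S-allylic thiolo compound. The calculation places the six ring atoms of the saddle point in a boat.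

What should the energies look like? The forecaster reasoned that a carbon-oxygen double bond would be far stronger than a carbon-sulfur double bond. It reasoned that trading the carbon-oxygen single bond for a carbon-sulfur single bond would cost less than that gain. The step should therefore run downhill. The forecaster argued that the long soft bond to sulfur would loosen the ring and lower the barrier. It expected the tert-butyl group on C9 to penalize a boat against a chair. The forecaster reasoned that this penalty would come on top of a chair barrier.

I need a convention before any number. What follows is electronic energy at ωB97M-V/def2-TZVP on geometries from B3LYP-D3(BJ)/def2-SVP in the gas phase wherever nothing else is named, with each barrier counted from the reactant at its lowest located minimum.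

The top of the path is my first question. The calculation gives a 33.0 kcal/mol barrier in electronic energy above the reactant at its lowest located minimum at ωB97M-V/def2-TZVP//B3LYP-D3(BJ)/def2-SVP in the gas phase. The blind forecast of 33.0 kcal/mol for the barrier in electronic energy above the reactant at its lowest located minimum at ωB97M-V/def2-TZVP//B3LYP-D3(BJ)/def2-SVP in the gas phase is exactly the calculated value and counts as a hit.

Now the zero. The minimum at the reactant end of the path is a starting point of its own. From there I have a 32.6 kcal/mol barrier in electronic energy above the minimum at the reactant end of the path at ωB97M-V/def2-TZVP//B3LYP-D3(BJ)/def2-SVP in the gas phase.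

Next I keep the geometries and change the method. Keeping the structures of the saddle point and of the minima on both sides as B3LYP-D3(BJ)/def2-SVP gave them, the barrier in electronic energy above the reactant at its lowest located minimum in the gas phase is 27.6 kcal/mol at B3LYP-D3(BJ)/def2-SVP, 26.6 kcal/mol at B3LYP-D3(BJ)/6-31G(d), 34.1 kcal/mol at M06-2X/def2-TZVP, 30.2 kcal/mol at PBE0-D3(BJ)/def2-SVP and 33.0 kcal/mol at ωB97M-V/def2-TZVP. I hold each one against the level that made the geometries, and I take them in turn. Set against B3LYP-D3(BJ)/def2-SVP, B3LYP-D3(BJ)/6-31G(d)//B3LYP-D3(BJ)/def2-SVP moves the barrier, counted from the reactant at its lowest located minimum, by 1.0 kcal/mol, which counts as about the same, both in electronic energy in the gas phase. Next, set against B3LYP-D3(BJ)/def2-SVP, PBE0-D3(BJ)/def2-SVP//B3LYP-D3(BJ)/def2-SVP raises the barrier, counted from the reactant at its lowest located minimum, by 2.6 kcal/mol, both in electronic energy in the gas phase. Then, set against B3LYP-D3(BJ)/def2-SVP, M06-2X/def2-TZVP//B3LYP-D3(BJ)/def2-SVP raises the barrier, counted from the reactant at its lowest located minimum, by 6.5 kcal/mol, both in electronic energy in the gas phase.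

Solvent comes last, with two media and two models of each. Going from the gas phase to a conductor-like polarizable continuum model of toluene at B3LYP-D3(BJ)/def2-SVP, in electronic energy, moves the barrier, counted from the reactant at its lowest located minimum, by 0.7 kcal/mol, which counts as about the same. With the second model, going from the gas phase to the SMD (solvation model based on density) continuum model of toluene at B3LYP-D3(BJ)/def2-SVP, in electronic energy, moves the barrier, counted from the reactant at its lowest located minimum, by 0.7 kcal/mol, which counts as about the same. I move to the other medium. Going from the gas phase to a conductor-like polarizable continuum model of acetonitrile at B3LYP-D3(BJ)/def2-SVP, in electronic energy, lowers the barrier, counted from the reactant at its lowest located minimum, by 1.2 kcal/mol. Its second model completes the set: going from the gas phase to the SMD (solvation model based on density) continuum model of acetonitrile at B3LYP-D3(BJ)/def2-SVP, in electronic energy, lowers the barrier, counted from the reactant at its lowest located minimum, by 1.3 kcal/mol.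

Where does the step lead? I write down a reaction energy of -13.9 kcal/mol in electronic energy between the minima at the two ends of the path at ωB97M-V/def2-TZVP//B3LYP-D3(BJ)/def2-SVP in the gas phase. I add a reaction energy of -12.7 kcal/mol in electronic energy between the minima at the two ends of the path at B3LYP-D3(BJ)/def2-SVP in the gas phase. The calculation also has a reaction energy of -13.5 kcal/mol in electronic energy between the separate, relaxed molecules of the two sides at ωB97M-V/def2-TZVP//B3LYP-D3(BJ)/def2-SVP in the gas phase. The blind forecast of -17.0 kcal/mol for the reaction energy in electronic energy between the separate, relaxed molecules of the two sides at ωB97M-V/def2-TZVP//B3LYP-D3(BJ)/def2-SVP in the gas phase lies 3.5 kcal/mol under the calculated value.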